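`CO[C:1]([CH:2]=[CH2:9])=[CH2:7].C[N:8]=[O:3]`

Two groups stand next to the reacting atoms as drawn: a methoxy group on C1 of the diene and a methyl group on N8 of the nitroso partner. The diene is `CO[C:1]([CH:2]=[CH2:9])=[CH2:7]`. Its four carbons run in the order C7, C1, C2, C9, and its two double bonds lie at the two ends of that chain. C7 and C9 are methylene ends, C2 carries one hydrogen, and C1 carries the methoxy oxygen and no hydrogen. Of the two ends, C7 is therefore the one joined to the carbon with the methoxy group, while C9 is joined to C2. The partner is nitrosomethane, `C[N:8]=[O:3]`. In it, N8 carries the methyl group and a double bond to O3, and O3 carries nothing further.

The two molecules join at their ends. At the nitrogen, C9-N8 forms, and at the oxygen, C7-O3 forms. In the same step, C2-C1 rises to a double bond. C9-C2 drops to a single bond, C1-C7 drops to a single bond, and N8-O3 drops to a single bond. At the transition state the reacting atoms form a ring of six atoms, on the endo approach.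

The product is `CO[C:1]1=[CH:2][CH2:9][N:8](C)[O:3][CH2:7]1`, a six-membered ring that holds nitrogen and oxygen as direct neighbours. Going round it, the atoms are C1, C2, C9, N8, O3 and C7. The one carbon-carbon double bond of the ring lies between C1 and C2. The methoxy group stays on C1, now a ring carbon of that double bond, with the methylene C7 beside it and O3 one atom further on. The methyl group stays on N8, which now has three single bonds: to C9, to O3 and to that methyl group. C2 keeps its one hydrogen.

As drawn, this reaction is a hetero-Diels-Alder reaction of a diene with a heterodienophile; a card of that class is counted over 34 such reactions that we have computed ourselves, each with a path that joins its two ends; all of them are computed here along the path that takes the endo approach, form pairings other than those of a cyclopentadiene, a furan, butadiene, a 1-substituted open-chain diene or a 2-substituted open-chain diene with an aliphatic aldehyde, and have 7 to 9 non-hydrogen atoms in all. A barrier counts from the separated molecules; all energies are electronic, at ωB97M-V/def2-TZVP//B3LYP-D3(BJ)/def2-SVP in the gas phase. On the card the middle eight tenths of the barriers run from 11.8 kcal/mol to 19.4 kcal/mol, around a median of 13.6 kcal/mol. Tried on its own members, each left out in turn, the median of the others misses the calculated barrier by 2.8 kcal/mol on the mean; 59% of these estimates lie within two kcal/mol. This reaction's own estimate, made without it, is 13.5 kcal/mol. Calculated, the barrier is 15.1 kcal/mol. Against the card's middle eight tenths this barrier lies inside the span. The estimate missed by 1.6 kcal/mol, too low; that is smaller than the card's mean error of 2.8 kcal/mol. At the saddle point, C9-N8: between 1.66 Å and 1.97 Å in eight of ten of the card's reactions, 1.93 Å by the card's estimate, 1.90 Å in the calculation; C7-O3: between 2.06 Å and 2.64 Å in eight of ten of the card's reactions, 2.56 Å by the card's estimate, 2.66 Å in the calculation. The saddle point is early, judged by how far the bond changes have come.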